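I begin with the drawn methoxy reaction: `CC(C)(C)[C:6]#[N+:8][N-:3]C.CO[CH:7]=[CH2:4]>>CO[C@H:7]1[C:6](C(C)(C)C)=[N:8][N:3](C)[CH2:4]1`. I read the groups one at a time. The molecule `C[N-:3][N+:8]#[C:6]C(C)(C)C` has a tert-butyl group on C6 and a methyl group on N3. N8 stands between them, with a formal plus charge, and N3 has a formal minus charge. The alkene `[CH2:4]=[CH:7]OC` carries a methoxy group on C7. C4 is a bare methylene end. Two bonds form: C6-C7 and N3-C4. The C7-C4 double bond drops to a single bond. C6-N8 is drawn triple on the left and double on the right. The product `CO[C@@H]1CN(C)N=C1C(C)(C)C` is a five-membered ring.

Now the one change. The other member has `[CH2:4]=[CH:7]C` as its alkene. There C7 carries a methyl group. Everything else stays as drawn. The varied group sits directly on C7, an atom that gains a bond.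

I turn to the forecaster. The forecaster reasoned that N3 would push electron density onto C4. It expected C7 to take on partial positive character. It argued that the oxygen lone pair of a methoxy group would stabilize that character better than a methyl group could. The forecaster concluded that the methoxy member would have the lower barrier. It guessed a definite gap between the two barriers as well.

The setting, unless another is named: electronic energy, ωB97M-V/def2-TZVP//B3LYP-D3(BJ)/def2-SVP, the gas phase, with a barrier measured from the separated molecules. As for the direction of the effect, the blind forecast that the methoxy member would have the lower barrier does not hold: the barrier in electronic energy above the separated molecules at ωB97M-V/def2-TZVP//B3LYP-D3(BJ)/def2-SVP in the gas phase for the methoxy member, 8.8 kcal/mol, is higher than that for the methyl member, 7.5 kcal/mol. The blind forecast of 2.0 kcal/mol for the gap by which the methoxy member would lie below the other, both barriers taken in electronic energy above the separated molecules at ωB97M-V/def2-TZVP//B3LYP-D3(BJ)/def2-SVP in the gas phase, came out 3.3 kcal/mol too large.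

I commit to the plain result of the swap. The change on C7 comes to this: the barrier in electronic energy above the separated molecules at ωB97M-V/def2-TZVP//B3LYP-D3(BJ)/def2-SVP in the gas phase of the methoxy member lies 1.3 kcal/mol above that of the methyl member.

Next I open up the two transition states. Bond orders are Wiberg bond orders in the IAO basis and charges are IAO charges, at B3LYP-D3(BJ)/def2-SVP. The changed group sits on C7. I look at that atom now. In the calculation, the charge on C7 at the transition state of the methoxy member, 0.04 e, is more positive than that at the transition state of the methyl member, -0.15 e. I step across the alkene to C4. Here the charge on C4 at the transition state of the methyl member, -0.29 e, is more positive than that at the transition state of the methoxy member, -0.35 e.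

Now the forming bonds, one member at a time. For the methyl member, C6-C7 and N3-C4 are about equally far along at the transition state of the methyl member. I set both members side by side. The two members are about the same in the mean share of their change in bond order that the two forming bonds have made, the charge on C6, the charge on N3 and the synchronicity, all at the transition state. I note the position on the path as well: the transition state is early in both members.

Where does the step end? The reaction energy in electronic energy between the separate, relaxed molecules of the two sides at ωB97M-V/def2-TZVP//B3LYP-D3(BJ)/def2-SVP in the gas phase for the methoxy member, -65.8 kcal/mol, is higher than that for the methyl member, -69.0 kcal/mol.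

I hold one more pair of barriers beside the first. The barrier in electronic energy above the separated molecules at B3LYP-D3(BJ)/def2-SVP in the gas phase for the methyl member, 3.8 kcal/mol, and that for the methoxy member, 4.6 kcal/mol, are about the same.

One question remains for me. How does the charge on C4 go with the barrier here?

In this pair the lower barrier in electronic energy above the separated molecules at ωB97M-V/def2-TZVP//B3LYP-D3(BJ)/def2-SVP in the gas phase goes with the less negative charge on C4 at the transition state.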